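At the reactant end of the path every bond stands as on the left of this scheme: `O=C1CC/[N+:8](=[CH:6]\c2ccccc2)[N-:9]1.C[CH:5]=[O:1]>>C[C@H:5]1[C@@H:6](c2ccccc2)[N:8]2CCC(=O)[N:9]2[O:1]1`. The step drawn here, read from left to right, is a 1,3-dipolar cycloaddition of an azomethine imine to a carbonyl group. This way round is one of two ways in which these two partners could add; calculation alone does not settle which way such partners take in an experiment.

One partner, `O=C1CC/[N+:8](=[CH:6]\c2ccccc2)[N-:9]1`, carries a five-membered ring with a carbonyl group in it. N8 and N9 are neighbours in that ring. N8 bears the formal positive charge and N9 the formal negative charge. N9 is bonded to the carbonyl carbon of the ring, and N8 to a ring methylene group. N8 is also double-bonded to C6, which carries a phenyl group and one hydrogen. The other partner, `C[CH:5]=[O:1]`, has a carbonyl group of its own: C5 carries a methyl group and one hydrogen and is double-bonded to O1.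

The drawn product, `C[C@@H:5]1[O:1][N:9]2C(=O)CC[N:8]2[C@@H:6]1c1ccccc1`, contains two five-membered rings. Comparing the two sides, two bonds form, C6-C5 and N9-O1. C6-N8 drops to a single bond, and C5-O1 drops to a single bond. The new ring runs through C5, C6, N8, N9 and O1, and the formal charges on N8 and N9 are gone on the product side. The shape of the transition state is endo.

By bond order is meant the Wiberg bond order in the IAO basis, by charge the IAO charge. In what comes next, unless something else is named, an energy here is an electronic energy at B3LYP-D3(BJ)/def2-SVP in the gas phase and a barrier is counted from the complex of the two partners. The pairs of atoms to watch are C6 with C5 on one side and N9 with O1 on the other. 4% of the way along the stretch of the path in which the bonds change, the electronic energy at B3LYP-D3(BJ)/def2-SVP in the gas phase lies 15.9 kcal/mol above the complex of the two partners; C6-C5 measures 2.57 Å (bond order 0.07), N9-O1 measures 2.47 Å (0.04).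

Do C6-C5 and N9-O1 change together or one after the other? Along the path C6-C5 changes before N9-O1. Bond by bond, C6-C5 has made half of its change by 50% of the stretch of the path in which the bonds change, and N9-O1 has made half of its change by 70% of that stretch.

Where does the transition state lie? The transition state is reached at 68% of that stretch. How far have the forming bonds come there? The two forming bonds have made 63% of their change in bond order at the transition state, on average: by that measure (under 40% early, over 60% late) it is late; where it lies on the way, in per cent of the stretch, is another measure. Which of the two new bonds has come further? C6-C5 is further along than N9-O1 at the transition state. How high is the transition state? The calculation gives a barrier of 36.3 kcal/mol at B3LYP-D3(BJ)/def2-SVP in the gas phase, in electronic energy, above the complex of the two partners. Beside it stands a barrier of 35.9 kcal/mol at ωB97M-V/def2-TZVP//B3LYP-D3(BJ)/def2-SVP in the gas phase, in electronic energy, above the complex of the two partners.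

The next point to look at again concerns C6-C5 and N9-O1. 75% of the way along the stretch of the path in which the bonds change, the electronic energy at B3LYP-D3(BJ)/def2-SVP in the gas phase lies 36.2 kcal/mol above the complex of the two partners; C6-C5 measures 1.68 Å (bond order 0.79), N9-O1 measures 1.91 Å (0.48). The point at 75% of that stretch is not the path's end: its energy stands 3.4 kcal/mol above the minimum at the product end of the path. The step has a reaction energy of 32.8 kcal/mol at B3LYP-D3(BJ)/def2-SVP in the gas phase, in electronic energy, between the minima at the two ends of the path. This step's reaction energy is better taken from ωB97M-V/def2-TZVP, which on the same geometries gives +24.2 kcal/mol.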